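On seeing `C[Si](C)(C)c1ccc(-[c:4]2[n:1][n:2][n:6](C)[n:7]2)o1>>C[Si](C)(C)c1ccc([C:4]#[N+:7][N-:6]C)o1.[N:2]#[N:1]`, the forecaster thought of a robust ring that should be costly to open. The step drawn here, read from left to right, is a loss of dinitrogen from a 2,5-disubstituted tetrazole to a nitrile imine.

Reading the drawing before going on. The five-membered ring holds C4 and four nitrogens, in the order N1, N2, N6, N7. Note to self: the labels skip numbers as they run around the ring, so keep them straight. C4 carries the furan ring, and that furan carries the trimethylsilyl group. The methyl group stands on N6. C4-N1 and N6-N2 break, which frees N1 and N2 as dinitrogen. The other three ring links stay in the drawing: C4 to N7, N7 to N6 and N1 to N2. The fragment left behind is drawn with a triple bond between C4 and N7, a positive charge on N7 and a negative charge on N6. The furan and the silicon keep all their bonds.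

Now the forecast. The forecaster reasoned that giving up a stabilised ring and building a high-energy dipole would make the step demanding. It judged that the furyl group on C4 should stabilise the carbon end of the dipole a little. It thought the silyl group would be a spectator. It expected the methyl group on N6 to give small help.

For the geometry, the forecaster reasoned that C4-N1 would loosen readily once the furyl group could delocalize the charge. It expected N6-N2 to stretch less, since that bond should stay partly double. Both bonds should stand beyond bonding distance at the saddle point without being severed.

On the look of the saddle point, the forecaster reasoned that dinitrogen and the dipole would be largely formed there. It assumed that the step would be uphill in electronic energy. The forecaster concluded that the transition state would be late.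

So to the energies. The level is ωB97M-V/def2-TZVP//B3LYP-D3(BJ)/def2-SVP in the gas phase and the energies are given in electronic energy, unless something else is named; a barrier is counted from the minimum at the reactant end of the path. The two ends of the path are separated by a 23.8 kcal/mol reaction energy in electronic energy between the minima at the two ends of the path at ωB97M-V/def2-TZVP//B3LYP-D3(BJ)/def2-SVP in the gas phase.

How high is the saddle point? Across the functionals, with the saddle point and the minima on both sides kept as optimised at B3LYP-D3(BJ)/def2-SVP, the barrier in electronic energy above the minimum at the reactant end of the path in the gas phase comes to 43.5 kcal/mol at B3LYP-D3(BJ)/def2-SVP, 39.9 kcal/mol at B3LYP-D3(BJ)/def2-TZVP, 49.9 kcal/mol at M06-2X/6-311+G(d,p), 50.5 kcal/mol at M06-2X/def2-TZVP and 51.3 kcal/mol at ωB97M-V/def2-TZVP. The blind forecast of 43.0 kcal/mol for the barrier in electronic energy above the minimum at the reactant end of the path at ωB97M-V/def2-TZVP//B3LYP-D3(BJ)/def2-SVP in the gas phase came out 8.3 kcal/mol too low.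

What does a continuum medium do? Going from the gas phase to a conductor-like polarizable continuum model of acetonitrile at B3LYP-D3(BJ)/def2-SVP, in electronic energy, raises the barrier, counted from the reactant at its lowest located minimum, by 3.6 kcal/mol. Going from the gas phase to the SMD (solvation model based on density) continuum model of acetonitrile at B3LYP-D3(BJ)/def2-SVP, in electronic energy, raises the barrier, counted from the reactant at its lowest located minimum, by 4.6 kcal/mol.

Back to the structures, and to the geometry the forecast was aimed at. Along the path the bonds change in one stage. The saddle point has a single imaginary frequency of 429i cm-1. C4-N1 makes up 77% of the stretching of the two breaking bonds in the imaginary mode, and N6-N2 makes up 23% of the stretching of the two breaking bonds in the imaginary mode.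

Now the carbon-nitrogen ring bond. The path starts from C4-N1 measuring 1.36 Å at the reactant end of the path, and the saddle point has C4-N1 measuring 1.81 Å at the transition state. The forecast of 2.10 Å for C4-N1 came out 0.29 Å too long.

Then the nitrogen-nitrogen ring bond on the methyl side. The path starts from N6-N2 measuring 1.33 Å at the reactant end of the path, and the saddle point has N6-N2 measuring 2.10 Å at the transition state. The forecast of 1.95 Å for N6-N2 came out 0.15 Å too short, which counts as a hit. But the guess that N6-N2 would stay partly double and stretch less than C4-N1 does not hold: N6-N2 is the longer bond at the saddle point.

Next, the bonding itself. By bond order is meant the Wiberg bond order in the IAO basis, by charge the IAO charge, at B3LYP-D3(BJ)/def2-SVP. The two breaking bonds show a C4-N1 bond order of 0.53 at the transition state and an N6-N2 bond order of 0.36. The remaining three ring bonds carry a C4-N7 bond order of 1.82, an N2-N1 bond order of 2.49 and an N7-N6 bond order of 1.42.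

Charges come next, each atom beside its own reactant value. The path carries a charge of 0.15 e on N6 at the reactant end of the path and a charge of -0.16 e on N6 at the transition state. For the carbon of the ring, the pair is a charge of 0.16 e on C4 at the reactant end of the path and a charge of 0.09 e on C4 at the transition state. The departing nitrogens have a charge of -0.22 e on N1 at the reactant end of the path and a charge of -0.07 e on N1 at the transition state, then a charge of -0.10 e on N2 at the reactant end of the path and a charge of -0.06 e on N2 at the transition state.

How far have the two breaking bonds come? C4-N1 has covered 61% of the way to its product bond order, and N6-N2 has covered 72% of the way to its product bond order. On average the two breaking bonds stand at 66% of their change in bond order. The blind forecast that the transition state would be late holds: the saddle point is late.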